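Exam question: how high is the barrier of this step, and which number does the word barrier stand for?

In `CO[C:9](=[CH2:3])[O:2][CH2:5][C:8](c1ccc(F)cc1)=[CH2:6]>>CO[C:9]([CH2:3][CH2:6][C:8](c1ccc(F)cc1)=[CH2:5])=[O:2]`, C9 carries a methoxy group, a double bond to the methylene carbon C3 and a single bond to O2. O2 leads to the methylene carbon C5, which is joined to C8, and C8 carries the fluorophenyl group and a double bond to the methylene end C6. C3-C6 forms and O2-C5 breaks in the same step, while C9-O2 rises to a double bond, C3-C9 drops to a single bond, C5-C8 rises to a double bond and C8-C6 drops to a single bond. At the transition state the reacting atoms form a ring of six atoms with a boat shape.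

The step drawn here, read from left to right, is a Claisen-type [3,3]-sigmatropic rearrangement of an allyl vinyl or allyl aryl ether, sulfide or amine.

The forecaster reasoned that a boat should pay a penalty over a chair. It reasoned that the boat would eclipse the terminal carbons C3 and C6. The methoxy group on C9 was expected to lower the intrinsic barrier. The forecaster mistakenly thought that the aryl group on C8 would stabilize partial positive character at that carbon, though an allyl unit carries such charge on its ends, here C5 and C6, rather than on its middle carbon. It concluded that the barrier would be a chair value plus the boat penalty. For the energy of the whole step, the forecaster reasoned that a carbon-oxygen single bond and the ketene acetal double bond would be traded for a carbon-carbon single bond and a stable ester carbonyl. The aryl-conjugated alkene was expected simply to move along the chain.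

The level is ωB97M-V/def2-TZVP//B3LYP-D3(BJ)/def2-SVP in the gas phase, the energies are given in electronic energy and a barrier is counted from the reactant at its lowest located minimum, unless something else is named. The starting value from the calculation is a 26.6 kcal/mol barrier above the reactant at its lowest located minimum, in electronic energy at ωB97M-V/def2-TZVP//B3LYP-D3(BJ)/def2-SVP in the gas phase. The blind forecast of 30.0 kcal/mol for the barrier in electronic energy above the reactant at its lowest located minimum at ωB97M-V/def2-TZVP//B3LYP-D3(BJ)/def2-SVP in the gas phase lies 3.4 kcal/mol over the calculated value.

The same saddle point can be quoted in other kinds of energy. The first stop on this ladder is a 24.9 kcal/mol barrier above the reactant at its lowest located minimum, in electronic energy with zero-point energy at ωB97M-V/def2-TZVP//B3LYP-D3(BJ)/def2-SVP in the gas phase. Next comes a 24.7 kcal/mol barrier above the reactant at its lowest located minimum, in enthalpy at ωB97M-V/def2-TZVP//B3LYP-D3(BJ)/def2-SVP in the gas phase. The free energy of activation is the free energy of the saddle point minus that of the reactant. The harmonic treatment yields a 25.8 kcal/mol barrier above the reactant at its lowest located minimum, in free energy (harmonic, 1 atm) at ωB97M-V/def2-TZVP//B3LYP-D3(BJ)/def2-SVP in the gas phase. The treatment of the low modes leads to a 25.3 kcal/mol barrier above the reactant at its lowest located minimum, in free energy (low modes after Grimme, 1 atm) at ωB97M-V/def2-TZVP//B3LYP-D3(BJ)/def2-SVP in the gas phase. The other standard state comes with a 25.8 kcal/mol barrier above the reactant at its lowest located minimum, in free energy (harmonic, 1 M) at ωB97M-V/def2-TZVP//B3LYP-D3(BJ)/def2-SVP in the gas phase and a 25.3 kcal/mol barrier above the reactant at its lowest located minimum, in free energy (low modes after Grimme, 1 M) at ωB97M-V/def2-TZVP//B3LYP-D3(BJ)/def2-SVP in the gas phase.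

The count can also start elsewhere. From the end of the path itself, the calculation has a 25.9 kcal/mol barrier above the minimum at the reactant end of the path, in electronic energy at ωB97M-V/def2-TZVP//B3LYP-D3(BJ)/def2-SVP in the gas phase.

The step leads to the ester `C=C(CCC(=O)OC)c1ccc(F)cc1`. The step has a reaction energy that comes to -36.6 kcal/mol between the reactant and the product, each at its lowest located minimum, in electronic energy at ωB97M-V/def2-TZVP//B3LYP-D3(BJ)/def2-SVP in the gas phase. The path has a reaction energy that comes to -37.2 kcal/mol between the minima at the two ends of the path, in electronic energy at ωB97M-V/def2-TZVP//B3LYP-D3(BJ)/def2-SVP in the gas phase. The calculation also has a reaction energy that comes to -36.2 kcal/mol between the minima at the two ends of the path, in electronic energy at B3LYP-D3(BJ)/def2-SVP in the gas phase. The blind forecast of -20.0 kcal/mol for the reaction energy in electronic energy between the reactant and the product, each at its lowest located minimum at ωB97M-V/def2-TZVP//B3LYP-D3(BJ)/def2-SVP in the gas phase lies 16.6 kcal/mol over the calculated value.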